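The starting ring, `C[c:4]1[cH:9][cH:3][nH][c:2]1N`, has five members: four carbons and one nitrogen that bears a hydrogen. C2 and C3 are the two carbons next to that nitrogen. C2 carries an amino group, C3 a hydrogen. C4, the neighbour of C2, carries a methyl group, and C9 links C4 to C3.

What has to happen on the way to `C[C:4]1=[CH:9][C@H:3]2N[C@@:2]12N`? Across the ring, C2-C3 forms. With the nitrogen, these two carbons then make up a ring of three atoms, and with C4 and C9 a ring of four. In the drawn product the one remaining double bond lies between C4 and C9.

What would one expect from these drawings alone? The forecaster reasoned that the stabilization of the delocalized ring would be given up altogether. It reasoned that C2 and C3 would have to become pyramidal as the new bond develops inside a bicyclic skeleton. The amino group and the methyl group were expected to offer no relief. The forecaster judged the product to lie high above the reactant, so it expected a late transition state. The forecaster pictured one bond forming with all accompanying motions alongside it, so the path should run in one stage. The barrier was expected to be the energy of the product plus a small return barrier.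

Two conventions come before any number. For the energies, what follows is electronic energy at B3LYP-D3(BJ)/def2-SVP in the gas phase wherever nothing else is named, with each barrier counted from the minimum at the reactant end of the path. For the bonds, the bond orders are of Wiberg's kind, in the IAO basis.

How do the two carbons stand on the reactant side of the summit? The thing to watch is the distance across the ring: 27% into the stretch of the path in which the bonds change, the electronic energy at B3LYP-D3(BJ)/def2-SVP in the gas phase stands at 97.8 kcal/mol above the minimum at the reactant end of the path; C2-C3 is 1.95 Å long (bond order 0.39).

Where does the summit itself lie? The calculation gives that the transition state comes at 35% of the stretch of the path in which the bonds change. On its position: the blind forecast that the transition state would be late does not hold: judged by how far the bond changes have come, the transition state is central.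

How high is it? The calculation gives a 98.1 kcal/mol barrier in electronic energy above the minimum at the reactant end of the path at B3LYP-D3(BJ)/def2-SVP in the gas phase. On the same geometries, the second method gives a 95.7 kcal/mol barrier in electronic energy above the minimum at the reactant end of the path at ωB97M-V/def2-TZVP//B3LYP-D3(BJ)/def2-SVP in the gas phase. On the height: the blind forecast of 78.0 kcal/mol for the barrier in electronic energy above the minimum at the reactant end of the path at B3LYP-D3(BJ)/def2-SVP in the gas phase was 20.1 kcal/mol too low.

At what place is the new bond midway through its change? According to the calculation, C2-C3 reaches half of its change at 42% of the stretch of the path in which the bonds change.

What remains to look at is the product end, where the three-membered ring is closing: 92% into the stretch of the path in which the bonds change, the electronic energy at B3LYP-D3(BJ)/def2-SVP in the gas phase stands at 84.8 kcal/mol above the minimum at the reactant end of the path; C2-C3 is 1.57 Å long (bond order 0.86).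

Does anything interrupt the course between the two ends? On the shape of the path: the blind forecast that the path would run in one stage holds: the path has a single stage.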